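We begin at the board with the groups on the reacting atoms in `COC(=O)[C:2]1=[C:1](c2ccc(Br)cc2)[C@H:4]2O[C@@H:7]1[CH:3]=[CH:6]2>>COC(=O)[C:2]#[C:1]c1ccc(Br)cc1.o1[cH:4][cH:6][cH:3][cH:7]1`. On the left, C1 carries the bromophenyl ring, C2 carries the ester group, and a double bond joins these two carbons. C4 and C7 are the bridgeheads: each is bonded to the bridging oxygen, C4 is bonded to C1, and C7 is bonded to C2. The remaining double bond of the bicycle joins C3 and C6. The left-hand molecule is a six-membered carbon ring spanned by one oxygen bridge. On the right stand the alkyne and furan, a five-membered ring.

Reading across the arrow, we see that two bonds must break, C4-C1 and C7-C2. C4-C6 and C3-C7 each rise to a double bond, and C6-C3 drops to a single bond. C2-C1 is a triple bond on the right.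

As drawn, from left to right, this step is a retro-Diels-Alder loss of an alkyne from a 7-oxanorbornadiene to a furan.

What would we expect from these structures alone? The forecaster reasoned that furan had much to regain. It thought that conjugation to the aryl ring and the ester group would lower the energy of the developing triple bond. It expected these two effects to keep the barrier down. The forecaster argued that the ester group would stabilize partial negative character at C2. It expected the aryl group to stabilize partial positive or radical character at C1. C7-C2 should therefore stay the stronger bond, and C4-C1 should lengthen sooner. The forecaster expected a late transition state because furan would be regained only with both bonds nearly gone. It concluded that the path would run in one stage.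

We turn now to the calculation. What follows is electronic energy at B3LYP-D3(BJ)/def2-SVP in the gas phase wherever nothing else is named, with each barrier counted from the minimum at the reactant end of the path. Bond orders are Wiberg bond orders in the IAO basis.

We put our finger on C4-C1 and C7-C2: 25% into the stretch of the path in which the bonds change, the electronic energy at B3LYP-D3(BJ)/def2-SVP in the gas phase stands at 27.9 kcal/mol above the minimum at the reactant end of the path; C4-C1 is 2.09 Å long (bond order 0.61), C7-C2 is 1.81 Å long (0.73).

Where does the transition state lie? The transition state comes at 46% of the stretch of the path in which the bonds change. As for its place, the blind forecast that the transition state would be late holds: judged by how far the bond changes have come, the transition state is late.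

How high is the saddle point? The calculation gives a barrier of 35.6 kcal/mol in electronic energy above the minimum at the reactant end of the path at B3LYP-D3(BJ)/def2-SVP in the gas phase. Beside it stands a barrier of 41.4 kcal/mol in electronic energy above the minimum at the reactant end of the path at ωB97M-V/def2-TZVP//B3LYP-D3(BJ)/def2-SVP in the gas phase. On the height, the blind forecast of 30.0 kcal/mol for the barrier in electronic energy above the minimum at the reactant end of the path at B3LYP-D3(BJ)/def2-SVP in the gas phase lies 5.6 kcal/mol under the calculated value.

Next we take the two breaking bonds one at a time. C4-C1 reaches half of its change at 35% of the stretch of the path in which the bonds change. C7-C2 reaches half of its change at 40% of that stretch. On the sequence of these two bonds, the blind forecast that C4-C1 would change before C7-C2 along the path has the numbers leaning its way: they put C4-C1 ahead, though not by enough on every measure for a firm call. The forecast that the path would run in one stage holds: the path runs in one stage.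

We return to C4-C1 and C7-C2 once more: 97% into the stretch of the path in which the bonds change, the electronic energy at B3LYP-D3(BJ)/def2-SVP in the gas phase stands at 26.8 kcal/mol above the minimum at the reactant end of the path; C4-C1 is 2.81 Å long (bond order 0.05), C7-C2 is 2.67 Å long (0.06).

At 97% of that stretch the path is not yet at its end: the energy there lies 15.0 kcal/mol above the minimum at the product end of the path. For the whole step we have a reaction energy in electronic energy between the minima at the two ends of the path at B3LYP-D3(BJ)/def2-SVP in the gas phase that comes to 11.8 kcal/mol.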